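Notes to self on this step. What the forecaster could see: the structures on both sides, the bonds that change, the level and the medium. What it could not see: any number from the calculation, neither an energy nor a length.

The step as drawn: `Cc1cc(C[N@H+:1](CC[C@@]2(c3ccccn3)CCOC3(CCCC3)C2)[C@:6](Oc2ccccc2)(OC(C)(C)C)[O-:2])oc1C.[nH:10]1cccc[c:9]1=[O:4]>>C([N:1](Cc1oc(C)c(C)c1)[C@:6]([OH:2])(Oc1ccccc1)OC(C)(C)C)C[C@@]1(c2ccccn2)CCOC2(CCCC2)C1.c1ccc[n:10][c:9]1[OH:4]`

Reading the left side, C6 carries O2 with a formal negative charge, a phenoxy group, a tert-butoxy group and N1. N1 bears H1 and a formal positive charge. The second molecule is the pyridone, with H10 on N10 and O4 on C9. On the right side, the former H10 sits on O2 and the former H1 sits on O4. N1 is a neutral amine nitrogen, and the other molecule is a hydroxypyridine. Two bonds form, O2-H10 and H1-O4, and two break, N1-H1 and N10-H10.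

The drawing shows a proton relay through 2-pyridone that turns a zwitterionic tetrahedral adduct into the neutral form.

The forecaster reasoned that separated charges on nearby atoms should be strongly destabilised in the gas phase. The reactant would then be a shallow, high-lying minimum. The forecaster expected zero-point motion and free energy corrections to remove much of the electronic barrier. The forecaster judged the alkoxide oxygen O2 to be by far the strongest base present. The forecaster also judged the N10-H10 bond to be fairly acidic. H10 should therefore sit past the midpoint at the transition state, closer to O2 than to N10. The forecaster concluded with one value for the barrier and one each for O2-H10 and N10-H10.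

Now the calculation. Energies and geometries were computed with a neural network potential, OrbMol v2. For the energies, the scale is gas-phase free energy (298 K, 1 atm, Grimme's treatment of low modes), from the starting minimum; at the reactant end the molecules lie together as a single complex.

The computation shows a barrier of 2.0 kcal/mol; the blind guess of 3.0 kcal/mol for the barrier lay 1.0 kcal/mol too high. Next to it stands a 0.2 kcal/mol reaction energy, from the first minimum to the last, with the products still together as one complex. The start is one located arrangement of the partners, in one conformer, which need not be the lowest.

Now the bonds to the two moving protons. For these, the bond orders are of Wiberg's kind, from GFN2-xTB. In the reactant, the two bonds that break show an N1-H1 distance of 1.04 Å at the path's reactant end and N10-H10 measuring 1.05 Å at the path's start. In the product, the two new bonds show O2-H10 measuring 0.99 Å at the path's product end and H1-O4 measuring 1.00 Å at the product end.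

Between those two pictures sits the saddle point. Around H1 it has N1-H1 measuring 1.09 Å at the transition state and H1-O4 measuring 1.52 Å in the transition state. The bond orders on that proton are a bond order of 0.71 for N1-H1 and a bond order of 0.18 for H1-O4. On H10 the same picture gives a bond order of 0.50 for O2-H10 and a bond order of 0.36 for N10-H10. For the carbon-oxygen bonds at the two oxygens, the saddle point shows a bond order of 1.13 for C6-O2 and a bond order of 1.40 for O4-C9.

The new bond to H10 comes out with an O2-H10 separation of 1.15 Å at the saddle point, and the forecast of 1.15 Å for O2-H10 turned out right to the printed digit. As for the old partner of that proton, the computed structure has an N10-H10 distance of 1.35 Å at the saddle point: the guess of 1.32 Å for N10-H10 came out 0.03 Å too short. The potential approximates ωB97M-V with def2-TZVPD. A shift fitted to DFT on related steps lowered the energy of the saddle point by three tenths of a kcal/mol.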